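`C/[C-:1]=[N+:9]1/NC=C[C:5]1=O`

A: Begin with the ring in which the bonds change: at the saddle point the reacting atoms C1, C5 and N9 form a ring of three atoms.
B: Show me the reactant, so that I can place those labels.
A: It is `C/[C-:1]=[N+:9]1/NC=C[C:5]1=O`. N9 is a ring nitrogen with a formal positive charge. Within the five-membered ring it is bonded to the carbonyl carbon C5 and to the neighbouring nitrogen that bears a hydrogen. Outside the ring it is drawn with a double bond to C1, which has a formal negative charge and carries the methyl group.
B: And the product?
A: `C[c:1]1[c:5](=O)cc[nH][n:9]1`, a six-membered ring without formal charges. C1 has entered the ring and stands between N9 and C5.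
B: Then two bonds change?
A: Yes. C5-C1 forms and C5-N9 breaks. The carbonyl carbon moves from N9 to the carbon next to it, so the ring has one member added.
B: Where were the structures located?
A: The saddle point and the minima on both sides of it were optimised at B3LYP-D3(BJ)/def2-SVP in the gas phase. Every other level is a single point on those structures.
B: Then the open questions. How high is the barrier at the level of the optimisation? What does each other level give for it? By how much does each move it?
A: The convention comes before any number: energies are given in electronic energy at B3LYP-D3(BJ)/def2-SVP in the gas phase, unless something else is named, and a barrier is counted from the minimum at the reactant end of the path.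
B: Go on with the barriers.
A: For the shift of C5 the calculation gives this result: with the saddle point and the minima on both sides kept as optimised at B3LYP-D3(BJ)/def2-SVP, the barrier in electronic energy above the minimum at the reactant end of the path in the gas phase comes to 38.2 kcal/mol at B3LYP-D3(BJ)/def2-SVP, 38.4 kcal/mol at B3LYP/def2-SVP, 37.7 kcal/mol at M06-2X/def2-TZVP and 36.6 kcal/mol at ωB97M-V/def2-TZVP.
B: What about the energy between the two ends of the path?
A: At the level of the optimisation the calculation gives a -55.1 kcal/mol reaction energy in electronic energy between the minima at the two ends of the path at B3LYP-D3(BJ)/def2-SVP in the gas phase. Dropping the dispersion term gives a -54.7 kcal/mol reaction energy in electronic energy between the minima at the two ends of the path at B3LYP/def2-SVP//B3LYP-D3(BJ)/def2-SVP in the gas phase.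
B: And the two triple-zeta levels?
A: The calculation gives a -54.4 kcal/mol reaction energy in electronic energy between the minima at the two ends of the path at M06-2X/def2-TZVP//B3LYP-D3(BJ)/def2-SVP in the gas phase. The fourth value is a -53.0 kcal/mol reaction energy in electronic energy between the minima at the two ends of the path at ωB97M-V/def2-TZVP//B3LYP-D3(BJ)/def2-SVP in the gas phase.
B: Now the shifts of the barrier, in the same order. What does the dispersion term do?
A: According to the calculation, at B3LYP-D3(BJ)/def2-SVP, in electronic energy, the D3(BJ) dispersion term moves the barrier, counted from the minimum at the reactant end of the path, by 0.3 kcal/mol, which counts as about the same.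
B: Next level?
A: Here, set against B3LYP-D3(BJ)/def2-SVP, M06-2X/def2-TZVP//B3LYP-D3(BJ)/def2-SVP moves the barrier, counted from the minimum at the reactant end of the path, by 0.5 kcal/mol, which counts as about the same, both in electronic energy in the gas phase.
B: And the remaining one?
A: For that one, set against B3LYP-D3(BJ)/def2-SVP, ωB97M-V/def2-TZVP//B3LYP-D3(BJ)/def2-SVP lowers the barrier, counted from the minimum at the reactant end of the path, by 1.6 kcal/mol, both in electronic energy in the gas phase.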